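Which carbon of the alkyne ends up on the methylated nitrogen, the one bearing the ethyl group or the one bearing hydrogen?

Let us put the fork on the board. On one side stands `C[N-:2][N+:4]#[C:1]c1ccc([N+](=O)[O-])cc1.CC[C:7]#[CH:5]>>CC[c:7]1[n:2](C)[n:4][c:1](-c2ccc([N+](=O)[O-])cc2)[cH:5]1`, and on the other stands `C[N-:2][N+:4]#[C:1]c1ccc([N+](=O)[O-])cc1.CC[C:7]#[CH:5]>>CC[c:7]1[c:1](-c2ccc([N+](=O)[O-])cc2)[n:4][n:2](C)[cH:5]1`. Both start from `C[N-:2][N+:4]#[C:1]c1ccc([N+](=O)[O-])cc1` and `CC[C:7]#[CH:5]`. In the molecule on the left, N2 carries a methyl group and a formal negative charge, N4 carries a positive charge and a triple bond to C1, and C1 holds the nitrophenyl ring. In the alkyne, C5 and C7 share the triple bond, C7 bears the ethyl group and C5 bears hydrogen.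

Now we read off the bonds. On the substituted carbon at nitrogen path, C1-C5 and N2-C7 form, and we arrive at `CC[c:7]1[cH:5][c:1](-c2ccc([N+](=O)[O-])cc2)[n:4][n:2]1C`. On the substituted carbon at carbon path, C1-C7 and N2-C5 form, and we arrive at `CCc1cn(C)nc1-c1ccc([N+](=O)[O-])cc1`. Both products are drawn with a five-membered ring. The atoms of the ring are the same in each; what we swap is the partner of each alkyne carbon.

That leaves us with open questions. How far have the new bonds come at each transition state? How high does each path stand? Do the two bonds of a pair keep pace with each other? We leave these open and walk each path in turn.

We read progress from bond orders, and bond orders are Wiberg bond orders in the IAO basis, at B3LYP-D3(BJ)/def2-SVP. Take the path that puts C7 on N2. In the calculation, C1-C5 has covered 17% of the way to its product bond order at the transition state of the substituted carbon at nitrogen path, and N2-C7 has covered 12% of the way to its product bond order. Now we swap partners, with C7 meeting C1 and C5 meeting N2. Here C1-C7 has covered 17% of the way to its product bond order at the transition state of the substituted carbon at carbon path, and N2-C5 has covered 16% of the way to its product bond order.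

Next come the heights, and for these energies are given in electronic energy at ωB97M-V/def2-TZVP//B3LYP-D3(BJ)/def2-SVP in the gas phase and a barrier is counted from the separated molecules, unless something else is named. Setting the two paths side by side, the barrier in electronic energy above the separated molecules at ωB97M-V/def2-TZVP//B3LYP-D3(BJ)/def2-SVP in the gas phase on the substituted carbon at carbon path, 7.3 kcal/mol, and that on the substituted carbon at nitrogen path, 6.4 kcal/mol, are about the same. As for the gap between them, the barrier in electronic energy above the separated molecules at ωB97M-V/def2-TZVP//B3LYP-D3(BJ)/def2-SVP in the gas phase of the substituted carbon at nitrogen path and that of the substituted carbon at carbon path lie 0.9 kcal/mol apart, which counts as about the same. The substituted carbon at nitrogen path and the substituted carbon at carbon path lie too close to name a winner.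

What do the two transition states look like beside each other? Looking at overall progress, the mean share of their change in bond order that the two forming bonds have made at the transition state of the substituted carbon at carbon path, 16%, and that at the transition state of the substituted carbon at nitrogen path, 15%, are about the same. And how do the two new bonds of each pair share the work? Here the synchronicity at the transition state of the substituted carbon at nitrogen path, 0.85, is smaller than that at the transition state of the substituted carbon at carbon path, 1.00. Turning to the pair on the path with C7 on C1, at the transition state of the substituted carbon at carbon path, C1-C7 and N2-C5 are about equally far along. Where do these saddle points stand along the reaction coordinate? The calculation places them clearly: the transition state is early in both paths.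

What about the two products at the far end? For the pair of drawn rings, the reaction energy in electronic energy between the separate, relaxed molecules of the two sides at ωB97M-V/def2-TZVP//B3LYP-D3(BJ)/def2-SVP in the gas phase on the substituted carbon at carbon path, -114.6 kcal/mol, is higher than that on the substituted carbon at nitrogen path, -117.7 kcal/mol. Back at the barriers, we write one last line on the board: the barrier in electronic energy above the separated molecules at B3LYP-D3(BJ)/def2-SVP in the gas phase on the substituted carbon at carbon path, 5.4 kcal/mol, is higher than that on the substituted carbon at nitrogen path, 3.8 kcal/mol.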